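A: Begin with the drawn structures, the substrate and the norbornene on the left and the product on the right: `[n:5]1[n:8][c:1]([n:2][n:9][c:6]1-c1ccc(cc1)C(N[C@@H](C[C@@H](C)SC)C(=O)O)=O)C.[C@H]12[CH:7]=[CH:11][C@H](CC1)C2>>c1c([C@@:6]23[C@@H:7]4[C@@H]5C[C@@H](CC5)[C@@H:11]4[C@@:1]([N:8]=[N:5]3)(C)[N:2]=[N:9]2)ccc(c1)C(=O)N[C@@H](C[C@@H](C)SC)C(=O)O`.

B: Read me the substrate's reacting ring.

A: C1 carries a methyl group. C6 carries a benzene ring, and an amide stands para to C6 on that benzene ring. Two nitrogens link C1 and C6 on each side: N2 and N9 on one side, N8 and N5 on the other. In the norbornene, C7 and C11 share the double bond.

B: And on the right?

A: C6-C7 forms and C1-C11 forms. C7-C11 falls to a single bond. N9-N2 and N8-N5 are drawn as double bonds, and C6-N9, C6-N5, N2-C1 and C1-N8 as single bonds. All four nitrogens remain in the product.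

The reaction is a cycloaddition of an alkene to a tetrazine, as far as the bicycle that still holds nitrogen.

B: What could one say from the drawings?

A: The forecaster saw the structures, the bonds that change, the method and what was asked, and no number. It reasoned that the four ring nitrogens would lower the tetrazine's acceptor orbital strongly, and that the para amide would lower it a little further.

B: What about the two groups on the ring?

A: The forecaster thought the methyl group on C1 would slightly deactivate the ring as a weak donor. It thought the aryl group on C6 would activate the ring modestly.

B: And the norbornene's side?

A: The forecaster judged its distortion cost to be moderate. It expected dispersion attraction between the partners to offset part of that cost. From these features the forecaster inferred its figure for the barrier.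

B: What did the forecast say of the forming bonds?

A: The forecaster expected C1-C11 to be shorter than C6-C7 in the transition structure. The forecaster judged that the two ends would differ only modestly. It reasoned that bonding at C1 would leave C6 planar and conjugated with the aryl ring for longer. It thought the aryl group would encumber C6 more than the small methyl group would encumber C1.

B: Then the calculation. What is the barrier?

A: Gas-phase electronic energy is meant, counted from the separate molecules. A neural network potential named OrbMol v2 yielded both energies and geometries. The potential imitates ωB97M-V/def2-TZVPD. A small network trained on related steps at the potential's target DFT level corrected both geometries and energies. The reactants face a barrier of 8.3 kcal/mol. The blind forecast of 8.0 kcal/mol for the barrier lies 0.3 kcal/mol under the calculated value. A single starting conformer underlies the barrier.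

B: And the product side?

A: The step carries a -29.0 kcal/mol reaction energy, between the separated, relaxed molecules of both sides.

B: Now the bonds at the saddle point.

A: GFN2-xTB yielded the Wiberg bond orders and the charges. The two new contacts show a C6-C7 bond order of 0.26 in the transition structure and a C1-C11 bond order of 0.30. The norbornene's double bond has a C7-C11 bond order of 1.52.

B: What of the ring bonds at C6 and C1?

A: Around C6 the ring has a C6-N9 bond order of 1.22 and a C6-N5 bond order of 1.26. Around C1 it has an N2-C1 bond order of 1.22 and a C1-N8 bond order of 1.25.

B: And the nitrogen pairs?

A: They show an N9-N2 bond order of 1.56 and an N8-N5 bond order of 1.51.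

B: Give me distances, with the product for scale.

A: The optimised product has C6-C7 of length 1.56 Å at the end of the path and C1-C11 measuring 1.55 Å at the path's product end. The saddle point has C6-C7 measuring 2.20 Å. The forecast of 2.28 Å for C6-C7 is 0.08 Å longer than the calculated value.

B: And the other new contact?

A: The same structure has a C1-C11 distance of 2.15 Å at the transition state. The forecast of 2.20 Å for C1-C11 is 0.05 Å longer than the calculated value.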